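Which bonds have to be made, and which lose order, between which labelled atoms in `[CH2:7]=[N+:9]=[N-:4].CC(C)N(C)[C:5]#[N:1]>>CC(C)N(C)[C:5]1=[N:1][N:4]=[N:9][CH2:7]1`?

The step drawn here, read from left to right, is a 1,3-dipolar cycloaddition of a diazo compound to a nitrile.

Two bonds form, C7-C5 and N4-N1. Neither exists in the separate molecules. No bond is broken outright: atoms joined in the reactants stay joined in the product.

What does each molecule bring to those bonds? The diazo compound `[CH2:7]=[N+:9]=[N-:4]` is diazomethane, a chain of three heavy atoms. C7 is a methylene carbon with two hydrogens, double-bonded to N9. N9 carries the formal positive charge and is double-bonded in turn to N4, the end atom, which carries the formal negative charge. This chain has no substituent beyond the two hydrogens.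

The nitrile `CC(C)N(C)[C:5]#[N:1]` has a cyano group, with C5 triple-bonded to N1. N1 is the end of the molecule and bears nothing else. C5 bears one further substituent, an amino nitrogen that carries a methyl group and an isopropyl group.

Which atom meets which? The methylene carbon C7 bonds to the cyano carbon C5, and the end nitrogen N4 bonds to the cyano nitrogen N1. At the saddle point the reacting atoms form a ring of five atoms: C7, N9, N4, N1 and C5.

What becomes of the bonds already there? C7-N9 drops to a single bond. C5-N1 drops to a double bond. N9-N4 is drawn as a double bond on both sides of the arrow.

What is new in the product `CC(C)N(C)[C:5]1=[N:1][N:4]=[N:9][CH2:7]1`? It holds a ring of five atoms, closed by the two new bonds, and the formal charges are gone. C7 is now a ring methylene between C5 and N9, and the ring carbon C5 bears the amino substituent.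

Counted from the separated molecules: electronic energies, gas phase, geometries from B3LYP-D3(BJ)/def2-SVP throughout.

The barrier of this step: 24.0 kcal/mol at M06-2X/def2-TZVP; 22.1 kcal/mol at ωB97M-V/def2-TZVP; the move, -1.9 kcal/mol.

In its class, 47 steps computed alike, the same change comes to -1.8 kcal/mol in the median and to between -2.9 kcal/mol and -1.0 kcal/mol in eight of ten: this step lies inside that span.

In eight of ten or more of these steps the class's median, added to the barrier at M06-2X/def2-TZVP, gave the barrier at ωB97M-V/def2-TZVP to within 1.1 kcal/mol: on a next step of the class computed alike allow for that much.

For this step the sum is 22.2 kcal/mol and the barrier at ωB97M-V/def2-TZVP 22.1 kcal/mol: 0.1 kcal/mol apart, within the allowance; without the median added the miss is 1.9 kcal/mol; this step is itself among the 47 steps counted.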